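Take the step as drawn and look at which groups sit on the reacting atoms: `[N-:7]=[N+:3]=[O:9].Clc1ccc(C[C:6]#[CH:5])cc1>>Clc1ccc(C[c:6]2[n:7][n:3][o:9][cH:5]2)cc1`. As drawn, from left to right, this step is a 1,3-dipolar cycloaddition of nitrous oxide to an alkyne. What is the left-hand molecule? It is nitrous oxide, `[N-:7]=[N+:3]=[O:9]`, a chain of three atoms that carries no substituent: N7 stands at one end with the formal minus charge, N3 in the middle with the formal plus charge, and O9 at the other end. And its partner? You have `Clc1ccc(C[C:6]#[CH:5])cc1`, with a terminal triple bond: C5 carries one hydrogen, and C6 carries a methylene group that joins it to a benzene ring, with a chlorine para to that methylene. On the right stands `Clc1ccc(C[c:6]2[n:7][n:3][o:9][cH:5]2)cc1`, one neutral molecule with a five-membered ring of two carbons, two nitrogens and one oxygen. Which bonds are new? O9-C5 forms at the carbon that holds the hydrogen, and N7-C6 forms at the carbon that holds the methylene. Which bonds are gone? None of them: C5-C6, a triple bond on the left, is a ring bond on the right, and O9-N3 and N3-N7 are ring bonds too, with N3 between its two old partners. Each reaction energy is taken between the separate, relaxed molecules of the two sides; all energies are electronic energies in the gas phase; one set of geometries, optimised at B3LYP-D3(BJ)/def2-SVP, serves both levels. At M06-2X/def2-TZVP this step's reaction energy is -42.5 kcal/mol; at ωB97M-V/def2-TZVP it is -45.8 kcal/mol: a shift of -3.3 kcal/mol. In this class, with 119 steps counted, shifts run from -3.9 kcal/mol to -3.0 kcal/mol in eight cases of ten, with a median of -3.3 kcal/mol; among those counted, this step lies inside that span. For a further step of this class, its reaction energy at M06-2X/def2-TZVP less 3.3 kcal/mol stands for the one at ωB97M-V/def2-TZVP, allowing 0.6 kcal/mol, as far as that span reaches from the median; what the margin covers is the shift's spread among the counted steps, not the error of either level. On this step -42.5 kcal/mol less 3.3 kcal/mol gives -45.8 kcal/mol, which is the value computed at ωB97M-V/def2-TZVP to the tenth; if the 3.3 kcal/mol is left out, the gap comes to 3.3 kcal/mol.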